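I begin where the forecaster began, with the drawing: `c1cc(/[CH:4]=[CH:1]/COC/[CH:5]=[CH:8]/[CH:2]=[CH2:9])ccn1>>c1cc([C@@H:4]2[CH2:9][CH:2]=[CH:8][C@@H:5]3COC[C@H:1]32)ccn1`. The forecaster reasoned that the short ether tether would hold C1 and C5 close from the start. As drawn, from left to right, this step is an intramolecular Diels-Alder reaction.

I read the atoms one at a time and commit to each. C4 carries the pyridine ring and is double-bonded to C1. From C1 a methylene, an oxygen and a second methylene lead to C5. C5 is double-bonded to C8. C8 is joined to C2. C2 is double-bonded to the terminal methylene C9. So the diene runs C5, C8, C2, C9, and the dienophile is C4 and C1.

Now the changes. Two bonds form: C9-C4 and C5-C1. C2-C8 rises to a double bond. C9-C2, C8-C5 and C4-C1 each drop to a single bond. The new carbon ring runs C4, C9, C2, C8, C5, C1 and back to C4. The other new ring runs from C1 through the ether to C5. The product holds a six-membered carbon ring fused to a five-membered ring with one oxygen. The pyridine ring stays on C4, untouched as drawn. The path in question is the trans one, so the ring fusion is trans.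

Back to the forecaster, and to the lengths. It reasoned that the tether would force the C5-C1 contact to tighten. It reasoned that the pyridine ring could delocalise partial radical or charge at C4 while C9-C4 was still long. C9-C4 should therefore stay noticeably longer than C5-C1 at the saddle point.

Next, the height of the climb. The forecaster judged that the pyridine ring would activate the dienophile only weakly. It reasoned that the trans closure would twist the ether link and cost extra energy. The forecaster inferred its barrier from those two costs.

One question remains, the position of the saddle point on the path. The forecaster concluded that forming bonds of those lengths would mark a central transition state.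

I leave the drawing now and open the calculation. What kind of point is this? The optimised structure has a single imaginary frequency of 440i cm-1. The path runs in one stage.

How long is C5-C1 at the saddle point? The calculation finds C5-C1 measuring 2.08 Å at the transition state. The forecast of 2.15 Å for C5-C1 was 0.07 Å too long, which counts as a hit.

I take the other forming bond next. The same structure has C9-C4 measuring 2.40 Å. The forecast of 2.40 Å for C9-C4 was exactly right, which counts as a hit.

I follow both bonds to the end of the path. The ring closure leaves C5-C1 measuring 1.53 Å at the product end of the path and C9-C4 measuring 1.55 Å.

Next I want bond orders, and charges are IAO charges and bond orders are Wiberg bond orders in the IAO basis, at B3LYP-D3(BJ)/def2-SVP. At the saddle point I read a bond order of 0.42 for C5-C1 at the transition state and a bond order of 0.30 for C9-C4. The three bonds of the diene carry a bond order of 1.38 for C2-C8, a bond order of 1.55 for C9-C2 and a bond order of 1.42 for C8-C5. The dienophile bond has a bond order of 1.42 for C4-C1.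

How far along are the new bonds? C5-C1 has covered 42% of the way to its product bond order, and C9-C4 has covered 30% of the way to its product bond order. The two forming bonds have made 36% of their change in bond order on average. The two forming bonds also come with a synchronicity of 0.84 at the transition state. The blind forecast that the transition state would be central does not hold: this is an early transition state.

That leaves the energy. Energies are given in electronic energy at ωB97M-V/def2-TZVP//B3LYP-D3(BJ)/def2-SVP in the gas phase and a barrier is counted from the reactant at its lowest located minimum, unless something else is named. The whole step, from open chain to fused rings, has a reaction energy that comes to -34.1 kcal/mol in electronic energy between the reactant and the product, each at its lowest located minimum at ωB97M-V/def2-TZVP//B3LYP-D3(BJ)/def2-SVP in the gas phase.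

Does the surrounding medium touch the climb? Going from the gas phase to the SMD (solvation model based on density) continuum model of toluene at B3LYP-D3(BJ)/def2-SVP, in electronic energy, moves the barrier, counted from the reactant at its lowest located minimum, by 0.4 kcal/mol: the two values count as about the same. I make one more check. Going from the gas phase to the SMD (solvation model based on density) continuum model of acetonitrile at B3LYP-D3(BJ)/def2-SVP, in electronic energy, moves the barrier, counted from the reactant at its lowest located minimum, by 0.3 kcal/mol: the two values count as about the same.

Now the height itself, level by level. The barrier in electronic energy above the reactant at its lowest located minimum in the gas phase, always with the saddle point and the minima on both sides as optimised at B3LYP-D3(BJ)/def2-SVP, comes to 22.1 kcal/mol at B3LYP-D3(BJ)/def2-SVP, 30.1 kcal/mol at B3LYP/6-31G(d), 24.2 kcal/mol at B3LYP-D3(BJ)/def2-TZVP, 24.8 kcal/mol at ωB97X-D/def2-SVP and 26.1 kcal/mol at ωB97M-V/def2-TZVP. The blind forecast of 28.0 kcal/mol for the barrier in electronic energy above the reactant at its lowest located minimum at ωB97M-V/def2-TZVP//B3LYP-D3(BJ)/def2-SVP in the gas phase was 1.9 kcal/mol too high, which counts as a hit.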